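On seeing the two structures, the forecaster thought of a cycloaddition that would close a six-membered ring in one event. The starting point is plain from the drawing: partner A is `[CH2:2]=[CH:9]/[CH:1]=[CH:3]\Cl`, which bears C1, C2, C3 and C9, and partner B is `[CH2:4]=[C:5](Cl)C(=O)OC`, which bears C4 and C5. As drawn, the whole change is `Cl/[CH:3]=[CH:1]\[CH:9]=[CH2:2].COC(=O)[C:5](Cl)=[CH2:4]>>COC(=O)[C@:5]1(Cl)[C@@H:3](Cl)[CH:1]=[CH:9][CH2:2][CH2:4]1`. The bonds C2-C4 and C3-C5 are the new bonds of the ring. C3 carries a chlorine, C5 carries a chlorine and the ester group, and C2 and C4 are methylene ends.

From these substituents the forecaster reasoned that the two new bonds would not develop evenly. The bond joining the two methylene ends was expected to be the easy one, with a forming distance of the usual kind. The forecaster argued that the other bond would have to bring a carbon bearing an ester group and a chlorine up to a chlorinated terminus, so that it should trail and stay considerably longer. For the barrier, the forecaster reasoned that the ester group, helped by the chlorine beside it, would pull electron density out of the double bond of its molecule and ease the addition. It reasoned also that the chlorine on the four-carbon chain would cost something when the chain takes up its s-cis shape. Weighing help against hindrance, the forecaster expected a barrier in the middle of the usual range for additions of this kind. With one bond expected to be moderately developed and the other not, the forecaster judged that the transition state would be central.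

The calculation locates a saddle point in which the reacting atoms form a ring of six atoms, endo, with the chain s-cis, and the path runs in one stage. The geometry comes before any energy. For the bond between the methylene ends, the optimised structure has a C2-C4 distance of 1.87 Å at the transition state. On this distance, the forecast of 2.15 Å for C2-C4 is 0.28 Å longer than the calculated value. The bond between the two chlorine-bearing carbons is the next to look at, and the same structure shows a C3-C5 distance of 3.01 Å. The forecast of 2.50 Å for C3-C5 is 0.51 Å shorter than the calculated value. At the other end, both bonds arrive at ordinary single-bond values, with a C2-C4 distance of 1.54 Å at the product end of the path and a C3-C5 distance of 1.54 Å.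

How far the bonding has come is a separate question from distance, and it needs a convention: bond orders are Wiberg bond orders in the IAO basis and charges are IAO charges, at B3LYP-D3(BJ)/def2-SVP. By that count, C2-C4 has made 59% of its change in bond order at the transition state, while C3-C5 has made 15% of its change in bond order. Within the four-carbon chain the computed structure has a C2-C9 bond order of 1.35 and a C1-C3 bond order of 1.56. For the pair as a whole, the two forming bonds have made 37% of their change in bond order on average. Regarding the place of the saddle point along the path, the blind forecast that the transition state would be central does not hold: the saddle point is early.

The flow of charge between the two molecules is also available: partner A has given up 0.13 e of charge at the transition state, and partner B has taken up 0.13 e of charge at the transition state.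

The energies remain, and their convention is this: energies are given in electronic energy at ωB97M-V/def2-TZVP//B3LYP-D3(BJ)/def2-SVP in the gas phase, unless something else is named, and a barrier is counted from the separated molecules. The cost of reaching the saddle-point geometry can be divided between the molecules, and the electronic distortion energy of partner A at B3LYP-D3(BJ)/def2-SVP in the gas phase, 19.3 kcal/mol, is larger than that of partner B, 13.3 kcal/mol. Set against these costs is an electronic interaction energy of -17.7 kcal/mol between the two distorted partners at the transition state at B3LYP-D3(BJ)/def2-SVP in the gas phase. Continuum media were tried as well; going from the gas phase to the SMD (solvation model based on density) continuum model of acetonitrile at B3LYP-D3(BJ)/def2-SVP, in electronic energy, moves the barrier, counted from the separated molecules, by 0.6 kcal/mol, which counts as about the same. The ring closure as a whole has a reaction energy in electronic energy between the separate, relaxed molecules of the two sides at ωB97M-V/def2-TZVP//B3LYP-D3(BJ)/def2-SVP in the gas phase that comes to -47.3 kcal/mol. The height of the saddle point depends on the method applied to the fixed geometries: keeping the structures of the saddle point and of the minima on both sides as B3LYP-D3(BJ)/def2-SVP gave them, the barrier in electronic energy above the separated molecules in the gas phase is 14.8 kcal/mol at B3LYP-D3(BJ)/def2-SVP, 19.9 kcal/mol at B3LYP-D3(BJ)/def2-TZVP, 20.6 kcal/mol at M06-2X/6-31G(d), 23.2 kcal/mol at ωB97X-D/6-311+G(d,p) and 25.5 kcal/mol at ωB97M-V/def2-TZVP. As to the height, the blind forecast of 18.0 kcal/mol for the barrier in electronic energy above the separated molecules at ωB97M-V/def2-TZVP//B3LYP-D3(BJ)/def2-SVP in the gas phase lies 7.5 kcal/mol under the calculated value.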